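`F[C:2]([CH:8]=[CH2:1])=[CH2:7].C/[CH:6]=[CH:4]/[N+](=O)[O-]>>C[C@H:6]1[CH2:1][CH:8]=[C:2](F)[CH2:7][C@@H:4]1[N+](=O)[O-]`

`F[C:2]([CH:8]=[CH2:1])=[CH2:7].CS(=O)(=O)/[CH:4]=[CH:6]/C>>CS(=O)(=O)[C@H:4]1[CH2:7][C:2](F)=[CH:8][CH2:1][C@@H:6]1C`

As drawn, from left to right, either reaction is a Diels-Alder reaction.

The nitro member and the methylsulfonyl member start from the same diene: a butadiene chain running C1, C8, C2, C7, with a fluorine on C2 and double bonds at C1-C8 and C2-C7. Their dienophiles share a core too: a trans alkene, C6-C4, with a methyl group on C6. Bond changes, same in both: two new bonds form, C1-C6 and C7-C4. Nothing is cut apart as drawn; every pair of atoms bonded in the starting molecules stays bonded. C1-C8 drops to a single bond, C2-C7 drops to a single bond, C6-C4 drops to a single bond, and C8-C2 rises to a double bond.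

The one group that differs is on C4: a nitro group, attached through nitrogen, in the nitro member; a methylsulfonyl group, attached through sulfur, in the methylsulfonyl member. So the change stands directly on a reacting atom, one end of the new C7-C4 bond.

Each product is a cyclohexene: a six-membered ring of C1, C8, C2, C7, C4 and C6, with its double bond at C8-C2 and the fluorine on C2. C4 carries the nitro or methylsulfonyl group, and the neighbouring C6 carries the methyl group.

A gap is called only where it is larger than 1.0 kcal/mol; both levels use one set of geometries, optimised at B3LYP-D3(BJ)/def2-SVP; the numbers compared are electronic energies in the gas phase; the zero of both barriers is the separated molecules.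

The barriers at B3LYP-D3(BJ)/def2-SVP are 13.3 kcal/mol for the nitro member and 12.5 kcal/mol for the methylsulfonyl member; the gap, 0.8 kcal/mol, is too close to call.

The nitro member's barrier stands at 17.7 kcal/mol and the methylsulfonyl member's at 18.9 kcal/mol at B3LYP-D3(BJ)/def2-TZVP; the gap is 1.2 kcal/mol, and the lower barrier is the nitro member's.

The nitro member's barrier moves by +4.4 kcal/mol from B3LYP-D3(BJ)/def2-SVP to B3LYP-D3(BJ)/def2-TZVP, the methylsulfonyl member's by +6.4 kcal/mol; the gap between the two, counted as the methylsulfonyl member's barrier less the nitro member's, changes from -0.8 kcal/mol to +1.2 kcal/mol, by 2.0 kcal/mol.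

Across 3,505 counted pairs of 3,749 reactions in this class, a barrier's move has a median size of 4.1 kcal/mol, a gap's move one of 0.3 kcal/mol, and eight of ten gaps move by no more than 0.7 kcal/mol; of the 2,051 pairs whose gap is called at B3LYP-D3(BJ)/def2-SVP, the order at B3LYP-D3(BJ)/def2-TZVP is the same in 1,809, the reverse in 2 and too close to call in 240; the count takes in this pair too.

Turning to a further pair of the class, what the gap is at B3LYP-D3(BJ)/def2-SVP serves as the estimate at B3LYP-D3(BJ)/def2-TZVP, and eight of ten stay within 0.7 kcal/mol of that; a single barrier is another matter: its median move, 4.1 kcal/mol, is at least twice the gap's, 0.3 kcal/mol; none of these numbers says how accurate either level is.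

The gap of this pair moves by 2.0 kcal/mol, which lies beyond the 0.7 kcal/mol that covers eight cases of ten; too close to call at B3LYP-D3(BJ)/def2-SVP, the pair's order is called at B3LYP-D3(BJ)/def2-TZVP: the nitro member has the lower barrier.

How often such an estimate holds was counted on some computed cases of the class; for further cases it may hold less often.

Each member's transition state is the endo one; the exo paths are not compared here.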